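In `O=[C:1]1[CH2:3][C:4](Br)=[CH:9][C@@H:8](c2ccccc2)[O:7]1>>O=[C:1]=[O:7].Br[C:4](=[CH2:3])/[CH:9]=[CH:8]\c1ccccc1`, the structure on the left is a six-membered cyclic ester. C1 is its carbonyl carbon, bonded to the exocyclic oxygen, to the ring oxygen O7 and to the methylene carbon C3. C3 is joined to C4, which bears the bromine atom and is doubly bonded to C9, a ring carbon with one hydrogen. C9 is joined to C8, which carries the phenyl group and one hydrogen, and C8 closes the ring through O7. C8 is the one stereocentre of the reactant. The ring holds a single carbon-carbon double bond, with bromine on one end of it; the neighbour of the other end bears both the phenyl group and the ester oxygen.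

The two products show which bonds must change. `O=[C:1]=[O:7]` is carbon dioxide, built from C1, O7 and the carbonyl oxygen, and `[CH2:3]=[C:4](Br)/[CH:9]=[CH:8]\c1ccccc1` is a diene built from the four carbons C3, C4, C9 and C8. C3-C1 breaks and C8-O7 breaks in the same step, and the ring opens into two molecules. In the carbon dioxide, O7-C1 rises to a double bond. In the diene, C3-C4 rises to a double bond, C9-C8 rises to a double bond, and C4-C9 drops to a single bond. No new bond joins atoms that were apart in the reactant: apart from the two breaks, every change is one of bond order. C3 ends as the methylene terminus of the diene, bromine stays on the inner carbon C4, and the phenyl group stays on C8 at the other terminus. The stereocentre at C8 is lost, and the diene is drawn with C4 and the phenyl group cis across C9-C8. How high is the barrier to this ring opening?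

No structure was relaxed in a solvent: each number there rests on single points at the gas-phase geometries and is set against the gas phase; energies are electronic, at B3LYP-D3(BJ)/def2-SVP, the barrier counted from the minimum at the reactant end of the path; 0.5 kcal/mol or less counts as about the same. For this ring opening, the calculation gives a barrier of 36.7 kcal/mol in the gas phase. For acetonitrile, the conductor-like model lowers the barrier by 2.3 kcal/mol; SMD lowers it by 1.2 kcal/mol. For toluene, the conductor-like model lowers the barrier by 1.1 kcal/mol; SMD lowers it by 0.4 kcal/mol: the second counts as about the same as in the gas phase. Of the two solvents in the conductor-like model, acetonitrile gives the lower barrier, by 1.2 kcal/mol. By charge is meant the IAO charge. The labelled atoms are the ring atoms as drawn, C1, C3, C4, C9, C8 and O7, and at them C3-C1 and C8-O7 break, C3-C4, C9-C8 and O7-C1 rise to double bonds, and C4-C9 drops to a single bond. The labelled atoms bear 0.12 e more charge, whatever its sign, at the transition state than at the reactant end of the path. In every 100 steps computed alike whose labelled atoms bear over 0.10 e more charge, signs aside, at the transition state, acetonitrile in the conductor-like model lowers the barrier in 64, raises it in 15 and leaves it about the same in 21: this step belongs to the 64 with the lower barrier; in SMD acetonitrile lowers this step's barrier. On the same geometries the more reliable ωB97M-V/def2-TZVP gives this step a gas-phase barrier of 44.8 kcal/mol.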